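The pair, for later:

`c1ccc([C:9]2=[C:3](c3ccncc3)[C:4](=[O:7])[C:5](=[O:6])[O:8]2)cc1>>[O+:6]#[C-:5].c1ccc([C:9](=[O:8])[C:3](c2ccncc2)=[C:4]=[O:7])cc1`

`c1ccc([C:9]2=[C:3](C3CCC3)[C:4](=[O:7])[C:5](=[O:6])[O:8]2)cc1>>[O+:6]#[C-:5].c1ccc([C:9](=[O:8])[C:3](C2CCC2)=[C:4]=[O:7])cc1`

The pair shown is made of two reactions of a single class: each time, from left to right as drawn, a loss of carbon monoxide from a furan-2,3-dione to an alpha-oxoketene.

One change between the two structures: the group on C3 is 4-pyridyl in the 4-pyridyl member and cyclobutyl in the cyclobutyl member. Left-hand side, both members: a single molecule with a five-membered ring of O8, C5, C4, C3 and C9. C5 carries the carbonyl oxygen O6, C4 carries the carbonyl oxygen O7, and C3-C9 is the ring's double bond. Right-hand side, both members: two molecules. One is carbon monoxide, made of C5 and O6. The other is the open-chain alpha-oxoketene, where C9 is a ketone carbon bearing O8, and C3 links it to the ketene carbon C4.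

Two bonds break, O8-C5 and C5-C4, and the ring is gone with them. No pair of atoms is bonded on the right that was unbonded on the left. The rest is a change of drawn bond type: O8-C9 rises to a double bond, C4-C3 rises to a double bond, and C3-C9 drops to a single bond. C5-O6 is drawn double on the left and triple on the right.

The changed group is on C3 on each side, so it sits on an atom whose bonds change. Of the neighbours of C3, C4 is one end of the broken C5-C4 bond. C9 is bonded to O8, one end of the broken O8-C5 bond.

Right-hand side less left-hand side, taken between the separate, relaxed molecules of the two sides: that is either member's reaction energy; only the level changes; the reaction energies stay electronic and in the gas phase; reactants and products keep the structures optimised at B3LYP-D3(BJ)/def2-SVP, at whichever level their energy is computed; lower means more negative or less positive, and a lower member is named only where the two differ by more than 1.0 kcal/mol.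

The 4-pyridyl member's reaction energy at B3LYP-D3(BJ)/def2-SVP amounts to 24.9 kcal/mol, the cyclobutyl member's to 24.0 kcal/mol: a difference of 0.9 kcal/mol, too close to call.

The 4-pyridyl member has a reaction energy of 18.2 kcal/mol at B3LYP-D3(BJ)/def2-TZVP, the cyclobutyl member one of 16.6 kcal/mol; the two differ by 1.6 kcal/mol, with the cyclobutyl member the lower.

The difference, the cyclobutyl member's reaction energy less the 4-pyridyl member's, is itself a reaction energy: that of a formal exchange, the cyclobutyl member's reaction run forwards and the 4-pyridyl member's run backwards.

Putting B3LYP-D3(BJ)/def2-TZVP in place of B3LYP-D3(BJ)/def2-SVP shifts the 4-pyridyl member's reaction energy by -6.7 kcal/mol and the cyclobutyl member's by -7.4 kcal/mol: the difference goes from -0.9 kcal/mol to -1.6 kcal/mol, a change of 0.7 kcal/mol.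

For 345 counted pairs from 238 reactions of the class, 0.3 kcal/mol is the median size of a difference's change, 6.5 kcal/mol that of a reaction energy's shift; in eight pairs out of ten the change is 0.7 kcal/mol or less; a lower member is named at B3LYP-D3(BJ)/def2-SVP in 200 pairs; at B3LYP-D3(BJ)/def2-TZVP that member stays lower in 190, gives way in none, and the call is too close in 10; the pairs counted for the class include this pair.

For a pair of the class that was not counted, the difference at B3LYP-D3(BJ)/def2-SVP serves as the estimate at B3LYP-D3(BJ)/def2-TZVP, to within 0.7 kcal/mol eight times out of ten; of the 200 ranked pairs the ranking survives in 190; single reaction energies are shifted at least twice as much, 6.5 kcal/mol against 0.3 kcal/mol in the median; agreement between the two settings is counted; the accuracy of either level is a separate matter.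

The rule, applied to this pair, misses by 0.7 kcal/mol, within the 0.7 kcal/mol allowed; at B3LYP-D3(BJ)/def2-SVP no lower member can be named, while at B3LYP-D3(BJ)/def2-TZVP the cyclobutyl member lies lower.

How often such an estimate holds was counted on some computed cases of the class; for further cases it may hold less often.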